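The question is how high the barrier of the step `C[C:2](=[O:6])/[CH:3]=[C:9](/[N+](=O)[O-])[CH3:5]>>C/[C:2]([OH:6])=[CH:3]/[C:9]([N+](=O)[O-])=[CH2:5]` lies and where on its path the transition state stands.

The answer starts from the reactant, `C[C:2](=[O:6])/[CH:3]=[C:9](/[N+](=O)[O-])[CH3:5]`. C2 is a carbonyl carbon: it carries O6 as its oxygen, a methyl group and C3. C3 bears one hydrogen and is doubly bonded to C9. C9 carries the nitro group and C5, and C5 is a methyl carbon that holds H5 among its three hydrogens. The reacting atoms thus form a chain, O6, C2, C3, C9, C5, H5, with the carbonyl oxygen at one end and H5 at the other, and the nitro group stands on C9, next to C5. In the product, `C/[C:2]([OH:6])=[CH:3]/[C:9]([N+](=O)[O-])=[CH2:5]`, the former H5 sits on O6, now a hydroxyl oxygen on C2, and C5 is a methylene end on C9, which still bears the nitro group.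

As drawn, from left to right, this step is a [1,5] sigmatropic shift of hydrogen from a methyl group, cis to the carbonyl group, to the oxygen of an enone or enal, giving a dienol.

As drawn, H5-O6 forms and H5-C5 breaks. Along the chain, C5-C9 rises to a double bond, C9-C3 drops to a single bond, C3-C2 rises to a double bond and C2-O6 drops to a single bond. What the drawing leaves open is the energy of the path and the place of its transition state.

Here the level is B3LYP-D3(BJ)/def2-SVP in the gas phase, energies are told in electronic energy and a barrier is measured from the minimum at the reactant end of the path, save where something else is named. The bond orders are of Wiberg's kind, in the IAO basis and the charges are IAO charges.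

The atom to look at on the climb is H5, with its bonds to C5 and O6. 24% of the way along the stretch of the path in which the bonds change, the electronic energy at B3LYP-D3(BJ)/def2-SVP in the gas phase lies 17.6 kcal/mol above the minimum at the reactant end of the path; H5-O6 measures 1.61 Å (bond order 0.11), H5-C5 measures 1.12 Å (0.79).

Where does the transition state lie? The transition state lies at 45% of the stretch of the path in which the bonds change.

How high does it stand? The calculation gives a barrier of 28.8 kcal/mol in electronic energy above the minimum at the reactant end of the path at B3LYP-D3(BJ)/def2-SVP in the gas phase. Beside it stands a barrier of 31.8 kcal/mol in electronic energy above the minimum at the reactant end of the path at ωB97M-V/def2-TZVP//B3LYP-D3(BJ)/def2-SVP in the gas phase.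

Is this transition state early, central or late? Early or late is judged here by the bond orders: on average the two forming and breaking bonds have come 53% of their way at the transition state (early under 40%, late over 60%), which makes it central; the place on the way, in per cent of the stretch, is a second measure. The path has a single stage.

Beyond the transition state, the bonds to look at are once more H5-O6 and H5-C5. 97% of the way along the stretch of the path in which the bonds change, the electronic energy at B3LYP-D3(BJ)/def2-SVP in the gas phase lies 14.9 kcal/mol above the minimum at the reactant end of the path; H5-O6 measures 0.98 Å (bond order 0.78), H5-C5 measures 1.89 Å (0.06).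

At 97% of that stretch the path is not yet at its end: the energy there lies 4.5 kcal/mol above the minimum at the product end of the path. The calculation finds a reaction energy of 10.4 kcal/mol in electronic energy between the minima at the two ends of the path at B3LYP-D3(BJ)/def2-SVP in the gas phase.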